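Take `C[C:2](=O)[OH:9].C=[C:7]=[CH:8]C>>C=[C:7]([OH:9])[C@H:8](C)[C:2](C)=O` and ask which bonds have to be made and broken, atom label by atom label. Sorted by what happens to the bonds, this step stands with steps that start from two molecules, from a public data set, recomputed at one level, in which likewise a carbon-carbon bond forms, a carbon-oxygen bond forms, a carbon-oxygen bond breaks and a carbon-carbon double bond becomes a single bond. Membership goes by the changing bonds and by which of them share an atom, not by what else the molecules bear; the largest member has 10 non-hydrogen atoms.

Now, what are the two molecules? One is acetic acid, `C[C:2](=O)[OH:9]`: C2 is its carboxyl carbon, bearing a methyl group and a carbonyl oxygen, and O9 is its hydroxyl oxygen, bearing the acidic hydrogen. The other is an allene, `C=[C:7]=[CH:8]C`: C7 is the central carbon, double-bonded to a terminal methylene group and to C8, and C8 bears one hydrogen and a methyl group. What has to happen between them? You need C2-C8 to form, joining the carboxyl carbon to the allene, and O9-C7 to form, joining the hydroxyl oxygen to the central carbon. C2-O9 breaks, and C8-C7 drops to a single bond. Where do these changes meet? At the saddle point the reacting atoms C2, O9, C7 and C8 form a ring of four atoms. And what is new in the product, `C=[C:7]([OH:9])[C@H:8](C)[C:2](C)=O`? C8 now bears an acetyl group, built on C2, and is a stereocentre as drawn. C7 now bears the hydroxyl group of O9 beside its methylene group: you are looking at an enol. C2 is now a ketone carbon.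

B3LYP-D3(BJ)/def2-SVP for energies, geometries and harmonic frequencies alike, ideal gases at 298.15 K and 1 atm each; in this class two molecules meet at the saddle point, and barriers count from the separated molecules. From electronic to Gibbs free energy a barrier adds three changes: zero-point energy, thermal enthalpy, and entropy times minus the temperature. The electronic barrier of this step, 52.0 kcal/mol, becomes 64.9 kcal/mol in free energy: the correction amounts to +12.9 kcal/mol. Two molecules become one unit at the saddle point, so free motion turns into vibration: the entropy term alone comes to +13.5 kcal/mol. Four in five of 170 counted steps of the class show a correction from +9.8 kcal/mol to +14.2 kcal/mol, median +12.6 kcal/mol; this step's correction lies inside that range. To estimate a further step of this class, add 12.6 kcal/mol to its electronic barrier and expect to be within 2.8 kcal/mol, as for at least four in five counted steps. Here: 64.6 kcal/mol by the sum, 64.9 kcal/mol by the calculation: 0.3 kcal/mol apart, inside the margin.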